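For the step `CC[C@@H:5](C(C)(C)C)[C:7](=O)[CH:4]=[N+:6]=[N-:2]>>CC[C@@H:5](C(C)(C)C)[CH:4]=[C:7]=O.[N:6]#[N:2]`, which bonds change, what is its barrier, and how does that barrier stand among the steps of its class? The step drawn here, read from left to right, is a Wolff rearrangement.

The bond C5-C4 has to be made, and the bonds C5-C7 and C4-N6 have to be broken; in the same step C7-C4 rises to a double bond and N6-N2 rises to a triple bond. The reactant, `CC[C@H:5]([C:7](=O)[CH:4]=[N+:6]=[N-:2])C(C)(C)C`, is a diazo ketone. Its carbonyl carbon C7 carries the oxygen and two carbon neighbours, C5 and C4. C4 is the diazo carbon: it bears one hydrogen and a chain of two nitrogens, with N6 in the middle carrying the formal positive charge and N2 at the end carrying the formal negative charge. The molecule as a whole is neutral. C5 is a stereocentre, and its four substituents are one hydrogen, an ethyl group, a tert-butyl group and C7. The hydrogen, the ethyl group and the tert-butyl group each keep their bond to C5.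

Two molecules stand on the right. In the ketene `CC[C@H:5]([CH:4]=[C:7]=O)C(C)(C)C`, the new bond ties the stereocentre C5 to C4, which keeps its hydrogen, and C7 now bears C4 and the oxygen, double bonded to each. As drawn, the stereocentre keeps its sense, with C4 standing in the place of C7. The other product, `N#N`, is dinitrogen, free of formal charges.

Barriers from the reactant at its lowest located minimum, in electronic energy, in the gas phase, on geometries optimised at B3LYP-D3(BJ)/def2-SVP. This step's barrier is 42.6 kcal/mol at B3LYP-D3(BJ)/def2-SVP and 32.8 kcal/mol at ωB97M-V/def2-TZVP: it moves by -9.8 kcal/mol. Among the 97 steps of its class computed alike the median move is -10.2 kcal/mol; between -11.1 kcal/mol and -8.2 kcal/mol lie eight of ten: this step lies inside that span. In eight of ten or more of these steps the class's median, added to the barrier at B3LYP-D3(BJ)/def2-SVP, gave the barrier at ωB97M-V/def2-TZVP to within 2.0 kcal/mol: on a next step of the class computed alike allow for that much. For this step too the sum came within the allowance: 32.4 kcal/mol, 0.4 kcal/mol from its barrier at ωB97M-V/def2-TZVP.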